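`FC(F)(F)[C:5]#[N+:1][O-:4].C/[CH:7]=[N:6]/c1ccc(F)cc1`

The ring in which the bonds change has five atoms: C5, N1 and O4 from one molecule, N6 and C7 from the other, as the labels show in `FC(F)(F)[C:5]#[N+:1][O-:4].C/[CH:7]=[N:6]/c1ccc(F)cc1>>C[C@H:7]1[O:4][N:1]=[C:5](C(F)(F)F)[N:6]1c1ccc(F)cc1`.

As drawn, from left to right, this step is a 1,3-dipolar cycloaddition of a nitrile oxide to an imine.

What are the two molecules on the left? The nitrile oxide is an open chain of three atoms, O4, N1 and C5, drawn with a triple bond C5-N1, a positive formal charge on N1 and a negative formal charge on O4. The imine has its double bond between C7 and N6.

What stands on the right? One molecule stands there, with no formal charge on any atom, and it contains the ring of five atoms.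

Which bonds are new? Two bonds form: C5-N6 joins the carbon of the nitrile oxide to the nitrogen of the imine, and O4-C7 joins the oxygen of the nitrile oxide to the carbon of the imine.

Which bonds are gone? N6-C7 drops to a single bond. C5-N1 is drawn triple on the left and double on the right. Neither pair of atoms comes apart, and no bond breaks as drawn.

What sits at the reacting atoms? A trifluoromethyl group stands on C5, a methyl group on C7 and a para-fluorophenyl ring on N6. C7 is a stereocentre on the right, drawn with one configuration.

Both reaction energies are taken between the separate, relaxed molecules of the two sides, the reactant side's energy being taken off the product side's; throughout this class two molecules become one; the level is B3LYP-D3(BJ)/def2-SVP in the gas phase, for geometries and harmonic frequencies too; each species counts as an ideal gas at 1 atm, 298.15 K. A correction of +19.2 kcal/mol leads from this step's reaction energy of -42.8 kcal/mol in electronic energy to -23.6 kcal/mol in free energy. +16.5 kcal/mol is the entropy term by itself: two freely moving molecules have become one, which trades translation and rotation for vibration; the rest of the correction, +2.7 kcal/mol, is zero-point energy and thermal enthalpy. Class aside, over 22,021 computed steps in which two molecules become one, none larger than 28 non-hydrogen atoms, around a median of +18.1 kcal/mol, four in five of the corrections lie from +16.1 kcal/mol to +19.7 kcal/mol; for a similar step of a class not counted here: add 18.1 kcal/mol to its electronic reaction energy; margin 2.0 kcal/mol. That margin comes from the classes counted, most of them cycloadditions, and does not hold for every class: many steps that join two molecules add only about 15 kcal/mol. In this one class 74 steps are counted: median correction +17.5 kcal/mol, four fifths of them between +16.3 kcal/mol and +18.8 kcal/mol; this step's own correction lies over that range. With the class known, add 17.5 kcal/mol to a further step's electronic reaction energy to get the one in free energy, with a margin of 1.3 kcal/mol, that range's farthest reach from its median; neither margin says how accurate a reaction energy is at this level: each measures the spread of the correction. The coarser rule, worked on this step, gives -24.7 kcal/mol where the calculation has -23.6 kcal/mol: 1.1 kcal/mol apart, inside the coarser rule's margin of 2.0 kcal/mol. By the class's median, -42.8 kcal/mol plus 17.5 kcal/mol, the estimate for this step is -25.3 kcal/mol: a gap of 1.7 kcal/mol to the computed -23.6 kcal/mol, outside the class's margin of 1.3 kcal/mol; the nearer estimate is the coarser one.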